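`C/[N:7]=[CH:9]/[CH:2]=[C:4](/C1CCCC1)[CH3:5]>>C[NH:7]/[CH:9]=[CH:2]\[C:4](C1CCCC1)=[CH2:5]`

`C/[N:7]=[CH:9]/[CH:2]=[C:4](/c1cccc([N+](=O)[O-])c1)[CH3:5]>>C[NH:7]/[CH:9]=[CH:2]\[C:4](c1cccc([N+](=O)[O-])c1)=[CH2:5]`

As drawn, from left to right, either reaction is a [1,5] sigmatropic shift of hydrogen from a methyl group, cis to the imine carbon and facing the lone pair of nitrogen, to the nitrogen of a 1-azadiene, giving a dienamine.

The single change between the two structures is the group on C4: a cyclopentyl group in the cyclopentyl member, a 3-nitrophenyl group in the 3-nitrophenyl member. The cyclopentyl group is a saturated ring of five carbons, attached through one of them. The 3-nitrophenyl group is a benzene ring of six carbons, attached through one of them, with a nitro group on a ring carbon meta to the point of attachment. Each reactant contains a conjugated chain of four atoms, N7, C9, C2 and C4, in which the double bonds C9-N7 and C4-C2 are joined by the single bond C2-C9. N7 carries a methyl group. C4 carries two substituents: the methyl carbon C5, which holds H5, and the varied group. In both reactions one bond forms, H5-N7, and one breaks, H5-C5. Along the chain, C5-C4 rises to a double bond, C2-C9 rises to a double bond, C4-C2 drops to a single bond and C9-N7 drops to a single bond. The varied group is thus bonded directly to C4, an atom next to C5, the carbon that gives up H5, and its own bond to C4 is drawn single on both sides of the reaction. Each product has H5 and the methyl group on N7, a double bond between C9 and C2, and a methylene end at C5 on C4, which also bears the varied group.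

The two barriers have the same kind of zero: the reactant at its lowest located minimum; one set of geometries, from B3LYP-D3(BJ)/def2-SVP, serves both levels; the kind of energy and the medium stay the same throughout: electronic energy, in the gas phase; at 1.0 kcal/mol or less a gap counts as too close to call.

The cyclopentyl member's barrier stands at 26.1 kcal/mol and the 3-nitrophenyl member's at 24.8 kcal/mol at B3LYP/def2-SVP: the two lie 1.3 kcal/mol apart, and the 3-nitrophenyl member has the lower barrier.

The barriers at B3LYP-D3(BJ)/def2-SVP are 25.6 kcal/mol for the cyclopentyl member and 24.2 kcal/mol for the 3-nitrophenyl member: the 3-nitrophenyl member has the lower barrier, by 1.4 kcal/mol.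

Set against B3LYP/def2-SVP, B3LYP-D3(BJ)/def2-SVP moves the cyclopentyl member's barrier by -0.5 kcal/mol and the 3-nitrophenyl member's by -0.6 kcal/mol; taken as the 3-nitrophenyl member's barrier less the cyclopentyl member's, the gap is -1.3 kcal/mol at B3LYP/def2-SVP and -1.4 kcal/mol at B3LYP-D3(BJ)/def2-SVP, a move of 0.1 kcal/mol.

Among 163 counted pairs that 135 reactions of the class form, barriers move by 0.6 kcal/mol in the median, gaps by 0.2 kcal/mol, each taken without its sign; in eight of ten pairs the gap moves by 0.5 kcal/mol at most; of the 98 pairs with a called gap at B3LYP/def2-SVP the order is the same at B3LYP-D3(BJ)/def2-SVP for 89, the other way round for none and too close to call for 9; this pair is among those counted.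

Turning to a further pair of the class, the gap at B3LYP-D3(BJ)/def2-SVP is estimated as the gap at B3LYP/def2-SVP, plus or minus 0.5 kcal/mol in eight cases of ten; a single barrier is another matter: its median move, 0.6 kcal/mol, is at least twice the gap's, 0.2 kcal/mol; the 0.5 kcal/mol comes from the spread of the gaps' moves and says nothing of the error of either level.

The gap of this pair moves by 0.1 kcal/mol, which lies within the 0.5 kcal/mol that covers eight cases of ten; the 3-nitrophenyl member has the lower barrier at B3LYP/def2-SVP and at B3LYP-D3(BJ)/def2-SVP alike: the order holds.

How often such an estimate holds was counted on some computed cases of the class; for further cases it may hold less often.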